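`CC[C:1](C(=[OH+])/[CH:8]=[CH:9]/Cl)=[CH2:4]`

The bonds to be made and broken lie among C1, C4, C8 and C9, in this reaction: `CC[C:1](C(=[OH+])/[CH:8]=[CH:9]/Cl)=[CH2:4]>>CC[C+:1]1C(O)=[CH:8][C@H:9](Cl)[CH2:4]1`. As drawn, from left to right, this step is a Nazarov cyclisation.

What is the reactant? It is a cation built on an open chain of five carbons: C4, C1, a carbonyl carbon, C8 and C9. The carbonyl oxygen carries a hydrogen and the formal positive charge, as in a protonated ketone. On one side of the carbonyl carbon stands C1, which bears an ethyl group and is joined by a double bond to C4, a methylene end. On the other side stands C8, which bears one hydrogen and is joined by a double bond to C9. C9 bears one hydrogen and a chlorine, and the double bond is drawn trans, with the chlorine opposite the carbonyl carbon.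

Which bonds change? C4-C9 forms, joining the two ends of the chain. It is the one new bond between the labelled atoms, and no bond breaks. C4-C1 drops to a single bond, and C8-C9 drops to a single bond.

What is new in the product? The chain has closed to a five-membered ring. C9 is a stereocentre that bears the chlorine and a hydrogen, and C4 is a methylene group of the ring. C1 keeps its ethyl group and carries the formal positive charge. The oxygen is a hydroxyl group, and its carbon has a double bond to C8.

Both barriers are electronic energies in the gas phase, counted from the reactant at its lowest located minimum, on geometries from B3LYP-D3(BJ)/def2-SVP. -0.9 kcal/mol: by so much this step's barrier moves from M06-2X/def2-TZVP, 17.6 kcal/mol, to ωB97M-V/def2-TZVP, 16.7 kcal/mol. Over 130 steps of the class, computed alike, that change has a median of -0.7 kcal/mol; its middle eight tenths run from -1.4 kcal/mol to -0.2 kcal/mol: this step lies inside that span. A next step of this class computed alike: its barrier at M06-2X/def2-TZVP plus the class's median, give or take 0.7 kcal/mol, is what to expect at ωB97M-V/def2-TZVP: it held in eight of ten or more of these steps. For this step the sum is 16.9 kcal/mol and the barrier at ωB97M-V/def2-TZVP 16.7 kcal/mol: 0.2 kcal/mol apart, within the allowance; taken as it is, the barrier at M06-2X/def2-TZVP misses that at ωB97M-V/def2-TZVP by 0.9 kcal/mol; this step is one of the 130 steps counted.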